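How high is the barrier of this step, when one saddle point seems to carry several numbers?

Start with the drawing: `C/[CH:7]=[N+:6](/C)[O-:9].C[C:2](CO)=[CH2:1]>>C[C@H:7]1[N:6](C)[O:9][CH2:1][C@@:2]1(C)CO`. On the left, C7 carries a methyl group and one hydrogen and is double-bonded to N6. N6 carries another methyl group and O9, with the formal positive charge on N6 and the formal negative charge on O9. In the alkene, C1 is a methylene end, while C2 carries a methyl group and a hydroxymethyl group. As drawn, from left to right, this step is a 1,3-dipolar cycloaddition of a nitrone to an alkene. Two bonds form, C7-C2 and O9-C1, so a ring of five atoms closes: C7, N6, O9, C1 and C2. The saddle point is the endo one, with the methyl group on C2 as the reference.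

Three things are open. From which starting point is the climb counted? How far does the number move when the same geometries meet other levels? And what happens to it in a surrounding medium?

We need a convention for the energies. Unless something else is named, barriers are counted from the separated molecules and given in electronic energy, in the gas phase, at ωB97M-V/def2-TZVP//B3LYP-D3(BJ)/def2-SVP. On that footing, the step has a barrier that comes to 20.3 kcal/mol above the separated molecules, in electronic energy at ωB97M-V/def2-TZVP//B3LYP-D3(BJ)/def2-SVP in the gas phase.

Now settle the zero. From where else can the climb be counted? The same saddle point also has a barrier that comes to 24.5 kcal/mol above the complex of the two partners, in electronic energy at ωB97M-V/def2-TZVP//B3LYP-D3(BJ)/def2-SVP in the gas phase.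

How far apart do the two zeros lie at the level of the geometries? Counted from the complex of the two partners the barrier in electronic energy at B3LYP-D3(BJ)/def2-SVP in the gas phase is 5.5 kcal/mol higher than counted from the separated molecules. Keep basis-set superposition in mind: with a double-zeta basis, partners that sit close use each other's basis functions, so the complex and the saddle point both come out a few kcal/mol too low relative to the separated molecules.

Next, keep the geometries untouched and change the level alone. Side by side, the barrier in electronic energy above the separated molecules in the gas phase, always with the saddle point and the minima on both sides as optimised at B3LYP-D3(BJ)/def2-SVP, comes to 14.4 kcal/mol at B3LYP-D3(BJ)/def2-SVP, 23.8 kcal/mol at B3LYP/6-31G(d), 16.7 kcal/mol at ωB97X-D/def2-SVP, 22.1 kcal/mol at ωB97X-D/def2-TZVP and 20.3 kcal/mol at ωB97M-V/def2-TZVP.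

Each of those values can also be read as a shift against the level of the geometries. First, from B3LYP-D3(BJ)/def2-SVP to B3LYP/6-31G(d)//B3LYP-D3(BJ)/def2-SVP the barrier, counted from the separated molecules, rises by 9.4 kcal/mol; both barriers are in electronic energy in the gas phase. Next, from B3LYP-D3(BJ)/def2-SVP to ωB97X-D/def2-SVP//B3LYP-D3(BJ)/def2-SVP the barrier, counted from the separated molecules, rises by 2.3 kcal/mol; both barriers are in electronic energy in the gas phase. Likewise, from B3LYP-D3(BJ)/def2-SVP to ωB97X-D/def2-TZVP//B3LYP-D3(BJ)/def2-SVP the barrier, counted from the separated molecules, rises by 7.7 kcal/mol; both barriers are in electronic energy in the gas phase.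

Last comes the surrounding medium, with two continuum models for each of two solvents. Going from the gas phase to a conductor-like polarizable continuum model of toluene at B3LYP-D3(BJ)/def2-SVP, in electronic energy, raises the barrier, counted from the separated molecules, by 1.9 kcal/mol. In the same way, going from the gas phase to the SMD (solvation model based on density) continuum model of toluene at B3LYP-D3(BJ)/def2-SVP, in electronic energy, raises the barrier, counted from the separated molecules, by 2.3 kcal/mol. Turning to the other solvent, going from the gas phase to a conductor-like polarizable continuum model of acetonitrile at B3LYP-D3(BJ)/def2-SVP, in electronic energy, raises the barrier, counted from the separated molecules, by 3.5 kcal/mol. Again, going from the gas phase to the SMD (solvation model based on density) continuum model of acetonitrile at B3LYP-D3(BJ)/def2-SVP, in electronic energy, raises the barrier, counted from the separated molecules, by 3.2 kcal/mol.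

Where does the step lead? The step has a reaction energy of -20.1 kcal/mol between the minima at the two ends of the path, in electronic energy at B3LYP-D3(BJ)/def2-SVP in the gas phase. The path also shows a reaction energy of -24.7 kcal/mol between the minima at the two ends of the path, in electronic energy at ωB97M-V/def2-TZVP//B3LYP-D3(BJ)/def2-SVP in the gas phase.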